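The forecaster could see the structures, the bonds that change, the level and the medium. It could see no number from the calculation. The step as drawn is `c1coc([C:8]2=[CH:4][C@@H:2]3O[C@H:7]2[CH:1]=[CH:9]3)c1>>o1[cH:7][cH:1][cH:9][cH:2]1.c1coc([C:8]#[CH:4])c1`.

The step drawn here, read from left to right, is a retro-Diels-Alder loss of an alkyne from a 7-oxanorbornadiene to a furan.

What do the structures show before any energy is asked for? One molecule goes in and two come out. The reactant holds a six-membered carbon ring bridged by one oxygen atom. C7 and C2 are the two bridgehead carbons, and each is bound to that oxygen. C7 also carries C1 and C8, while C2 also carries C9 and C4. C1 and C9 share one double bond, and C8 and C4 share the other. The furyl group stands on C8, and C4 bears a hydrogen. The furyl ring itself holds no bond that changes.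

Which bonds have to change? C7-C8 and C2-C4 are the two bonds that break. C4-C8 rises to a triple bond and becomes the alkyne of the furyl-bearing product. C7-C1 and C9-C2 rise to double bonds, and C1-C9 drops to a single bond. The oxygen stays on C7 and C2, now inside the new furan ring.

How high should the climb be? The forecaster reasoned that this fragmentation should come easily. It expected that the bridged half would become a furan and the other half would gain a triple bond, and it thought both changes should ease the cleavage.

How far should the two breaking bonds stretch? The forecaster reasoned that the furyl group on C8 would delocalise partial radical or cationic character there as C7-C8 lengthened. That bond should therefore stretch further. With only hydrogen on C4, C2-C4 should stay shorter. Both bonds should stretch beyond a normal single bond, and the two fragments should still interact.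

What should the transition state look like? The forecaster expected it to be late, with both sigma bonds largely broken and the furan ring largely formed.

Now the energies. The level is B3LYP-D3(BJ)/def2-TZVP//B3LYP-D3(BJ)/def2-SVP in the gas phase and the energies are given in electronic energy, unless something else is named; a barrier is counted from the reactant at its lowest located minimum. For the step as a whole the calculation finds a reaction energy of 10.6 kcal/mol in electronic energy between the separate, relaxed molecules of the two sides at B3LYP-D3(BJ)/def2-TZVP//B3LYP-D3(BJ)/def2-SVP in the gas phase.

How high is the climb itself? The computed answer is a 34.5 kcal/mol barrier in electronic energy above the reactant at its lowest located minimum at B3LYP-D3(BJ)/def2-TZVP//B3LYP-D3(BJ)/def2-SVP in the gas phase. The blind forecast of 30.0 kcal/mol for the barrier in electronic energy above the reactant at its lowest located minimum at B3LYP-D3(BJ)/def2-TZVP//B3LYP-D3(BJ)/def2-SVP in the gas phase was 4.5 kcal/mol too low.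

Next come the two breaking bonds. The bond on the furyl side runs from a C7-C8 distance of 1.56 Å at the reactant end of the path to a C7-C8 distance of 2.23 Å at the transition state. The forecast of 2.32 Å for C7-C8 was 0.09 Å too long, which counts as a hit.

The other breaking bond goes from a C2-C4 distance of 1.55 Å at the reactant end of the path to a C2-C4 distance of 2.08 Å at the transition state. The forecast of 2.12 Å for C2-C4 was 0.04 Å too long, which counts as a hit. C2-C4 at the transition state, 2.08 Å, is shorter than C7-C8, 2.23 Å.

How far has the bonding changed by the top of the climb? The bond orders are of Wiberg's kind, in the IAO basis and the charges are IAO charges, at B3LYP-D3(BJ)/def2-SVP. The two breaking bonds stand at a bond order of 0.35 for C7-C8 at the transition state and a bond order of 0.43 for C2-C4. Within the ring that becomes the furan, the optimised structure has a bond order of 1.32 for C7-C1, a bond order of 1.29 for C9-C2 and a bond order of 1.55 for C1-C9. The alkyne unit shows a bond order of 2.30 for C4-C8.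

C7-C8 has made 64% of its change in bond order, and C2-C4 has made 56% of its change in bond order. On average the two breaking bonds stand at 60% of their change in bond order, and the calculation adds a synchronicity of 0.94 at the transition state. Along the path the bonds change in one stage.

The blind forecast that the transition state would be late does not hold: the transition state is central.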